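`N[CH:8]1[NH:5][NH:4][CH2:1][CH2:7]1`

A: Start with the ring in which the bonds change: C1, N4, N5, C8 and C7. In `N[CH:8]1[NH:5][NH:4][CH2:1][CH2:7]1` these atoms are joined in a cycle, and an amino group stands on C8.

B: And the products?

A: They are `[H]/[N:5]=[NH+:4]/[CH2-:1]`, which keeps C1, N4 and N5, and `N[CH:8]=[CH2:7]`, which keeps C8, C7 and the amino group. Two bonds break: C1-C7 breaks, and C8-N5 breaks. C8-C7 rises to a double bond, and N5-N4 rises to a double bond.

B: What of the charges as drawn?

A: In the three-atom product N4 carries a formal positive charge and C1 a formal negative one. The enamine is neutral.

B: At the saddle point the reacting atoms form a ring of five atoms. Where were the geometries found, and how is the energy counted?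

A: For everything that comes next, the level is B3LYP-D3(BJ)/def2-SVP in the gas phase and the energies are given in electronic energy, unless something else is named; a barrier is counted from the minimum at the reactant end of the path.

B: The saddle point and the minima on both sides were optimised there; the other levels are single points on those structures. How does the barrier move when the level changes? Begin with the level that keeps the basis set.

A: In electronic energy in the gas phase, the change from B3LYP-D3(BJ)/def2-SVP to B3LYP/def2-SVP//B3LYP-D3(BJ)/def2-SVP moves the barrier, counted from the minimum at the reactant end of the path, by 0.7 kcal/mol, which counts as about the same.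

B: And the third level?

A: In electronic energy in the gas phase, the change from B3LYP-D3(BJ)/def2-SVP to ωB97M-V/def2-TZVP//B3LYP-D3(BJ)/def2-SVP raises the barrier, counted from the minimum at the reactant end of the path, by 8.8 kcal/mol.

B: Now the barriers themselves, in the same order of levels.

A: The geometry's own level yields a barrier in electronic energy above the minimum at the reactant end of the path at B3LYP-D3(BJ)/def2-SVP in the gas phase that comes to 51.5 kcal/mol.

B: Next?

A: The single points on those structures yield a barrier in electronic energy above the minimum at the reactant end of the path at B3LYP/def2-SVP//B3LYP-D3(BJ)/def2-SVP in the gas phase that comes to 52.2 kcal/mol.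

B: How high is the climb at the third level?

A: There the computed result is a barrier in electronic energy above the minimum at the reactant end of the path at ωB97M-V/def2-TZVP//B3LYP-D3(BJ)/def2-SVP in the gas phase that comes to 60.3 kcal/mol.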